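Here is the reaction as drawn, `[CH:7]#[N+:1][CH2-:6].CC(=O)[C:9](C)=[CH2:5]>>CC(=O)[C@:9]1(C)[CH2:6][N:1]=[CH:7][CH2:5]1`, and you begin with what sits on and next to the reacting atoms. As drawn, from left to right, this step is a 1,3-dipolar cycloaddition of a nitrile ylide to an alkene. What sits on the ylide? Its chain of three atoms runs C7, N1, C6, and it carries hydrogen alone: C7 bears one hydrogen and is triply bonded to N1, N1 bears the formal plus charge, and C6 bears two hydrogens and the formal minus charge. And the alkene? It is a ketone as well. C9 bears a methyl group and an acetyl group, whose carbonyl carbon stands directly on C9, while C5, at the other end of the double bond, bears two hydrogens. You have one substituted alkene carbon and one bare methylene end.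

Which atoms meet? Take the two ends of the ylide and the two ends of the double bond. C7-C5 forms and C6-C9 forms, two new carbon-carbon bonds in the same step, and C5-C9 drops to a single bond. Note the pairing: the methylene end C5 bonds to C7, the carbon that was triply bonded to nitrogen, and the substituted end C9 bonds to C6, the carbon that bore the minus charge.

What is new in the product? It has a ring of five atoms, C9, C6, N1, C7 and C5, with a carbon-nitrogen double bond inside it. C9 now bears four carbons: its methyl group, its acetyl group and two ring carbons.

Both barriers are electronic energies in the gas phase, counted from the complex of the two partners, on geometries from B3LYP-D3(BJ)/def2-SVP. At B3LYP-D3(BJ)/def2-SVP the saddle point lies 0.2 kcal/mol below the separated molecules and above the complex to which they first bind, 6.0 kcal/mol below them: the barriers here count from that complex. One caution: in a basis of this size each partner borrows the other's basis functions once the two are close, which lowers the complex and the transition state by a few kcal/mol against the separated molecules (basis-set superposition). This step's barrier reads 5.8 kcal/mol at B3LYP-D3(BJ)/def2-SVP and 6.3 kcal/mol at B3LYP-D3(BJ)/def2-TZVP, a move by +0.5 kcal/mol. Over 193 steps of the class, computed alike, that change has a median of +0.3 kcal/mol; its middle eight tenths run from -0.3 kcal/mol to +0.7 kcal/mol: this step lies inside that span. Between B3LYP-D3(BJ)/def2-SVP and B3LYP-D3(BJ)/def2-TZVP the class's median move is small, +0.3 kcal/mol: on a next step of this class computed alike it is the allowance that counts: 0.6 kcal/mol around the barrier at B3LYP-D3(BJ)/def2-SVP with the median added, as in eight of ten or more of these steps. This step's own sum, 6.1 kcal/mol, misses its barrier at B3LYP-D3(BJ)/def2-TZVP by 0.2 kcal/mol: within the allowance; taken as it is, the barrier at B3LYP-D3(BJ)/def2-SVP misses that at B3LYP-D3(BJ)/def2-TZVP by 0.5 kcal/mol; this step is one of the 193 steps counted.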